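Look at the two aldehydes and you will find one change: where `[O:7]=[CH:8]Cc1ccc(F)cc1` carries a 4-fluorophenyl group, `CN(C)C(=O)C[CH:8]=[O:7]` carries a dimethylcarbamoyl group. Where does that group sit? It stands on a methylene carbon, and that methylene is bonded to C8, the aldehyde carbon. So the group is on no reacting atom; its point of attachment is next to one.

The diene `C=C/C=C/Br` is the same in both reactions. Here is the 4-fluorophenyl member as drawn, and you can follow the labels through it: `Br/[CH:2]=[CH:9]/[CH:4]=[CH2:1].Fc1ccc(C[CH:8]=[O:7])cc1>>Fc1ccc(C[C@@H:8]2[C@H:2](Br)[CH:9]=[CH:4][CH2:1][O:7]2)cc1`. Two bonds form. C2-C8 joins the carbon bearing bromine to the aldehyde carbon, and C1-O7 joins the methylene end of the diene to the aldehyde oxygen. C8-O7, C1-C4 and C2-C9 drop to single bonds, C9-C4 rises to a double bond, and a six-membered ring closes.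

You should now have three questions. What does the swap do to the barrier? Does C2-C8, the new bond at C8, look any different between the two members? And what about C1-O7, at the far end of the ring?

Start with the ground rules: here the level is ωB97M-V/def2-TZVP//B3LYP-D3(BJ)/def2-SVP in the gas phase, energies are told in electronic energy and a barrier is measured from the separated molecules, save where something else is named. On the barrier itself, from the dimethylcarbamoyl member to the 4-fluorophenyl member the barrier in electronic energy above the separated molecules at ωB97M-V/def2-TZVP//B3LYP-D3(BJ)/def2-SVP in the gas phase goes down by 1.9 kcal/mol, from 25.1 kcal/mol to 23.2 kcal/mol.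

Now open each transition state. In the 4-fluorophenyl member the reacting atoms form a ring of six atoms, endo, and the dimethylcarbamoyl member shows a ring of six atoms, endo, as well. Bond orders are Wiberg bond orders in the IAO basis, at B3LYP-D3(BJ)/def2-SVP. Take C2-C8, then C1-O7: how long is each, and how much of its change in bond order has each made? The two members are about the same in the C2-C8 distance, the C1-O7 distance, the share of its change in bond order that C2-C8 has made and the share of its change in bond order that C1-O7 has made, all at the transition state.

Where on the path does the saddle point stand? In the calculation, the transition state is central in both members.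

And where does the step end? For the ring products, the reaction energy in electronic energy between the separate, relaxed molecules of the two sides at ωB97M-V/def2-TZVP//B3LYP-D3(BJ)/def2-SVP in the gas phase for the dimethylcarbamoyl member, -31.7 kcal/mol, is lower than that for the 4-fluorophenyl member, -30.3 kcal/mol.

How far does the effect hang on the level? Judge that yourself from one further comparison of the same pair: the barrier in electronic energy above the separated molecules at B3LYP-D3(BJ)/def2-SVP in the gas phase for the 4-fluorophenyl member, 16.1 kcal/mol, is lower than that for the dimethylcarbamoyl member, 19.5 kcal/mol.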